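`c1ccc([N+:6](=[CH2:1])[O-:7])cc1.CC[C:4]#[CH:9]>>CC[C:4]1=[CH:9][CH2:1][N:6](c2ccccc2)[O:7]1`

`C1CC1[N+:6](=[CH2:1])[O-:7].CC[C:4]#[CH:9]>>CC[C:4]1=[CH:9][CH2:1][N:6](C2CC2)[O:7]1`

As drawn, from left to right, either reaction is a 1,3-dipolar cycloaddition of a nitrone to an alkyne.

Same in both: the alkyne partner, a terminal alkyne with an ethyl group on C4 and a hydrogen on C9, and the nitrone core. In that core, C1 is a methylene end double-bonded to N6, N6 carries the formal positive charge and O7 the formal negative one. Two bonds form, C1-C9 and O7-C4: the methylene carbon bonds to the terminal alkyne carbon, and the oxygen bonds to the carbon with the ethyl group. C1-N6 drops to a single bond. C9-C4 is drawn triple on the left and double on the right. Nothing is drawn as breaking outright.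

The one change is the group on N6: a phenyl ring in the phenyl member, a cyclopropyl ring in the cyclopropyl member, each joined to N6 through one ring carbon. N6 takes no new bond itself; it is bonded to C1 and to O7, the two nitrone atoms that each take one. Products: neutral five-membered rings running O7, N6, C1, C9, C4 and back to O7, with the double bond between C4 and C9, the ethyl group on C4, and the phenyl or cyclopropyl group on N6.

No structure is optimised anew for either level: the geometries are those of B3LYP-D3(BJ)/def2-SVP; every barrier below is an electronic energy in the gas phase; two barriers that lie 1.0 kcal/mol or less apart count as too close to call; the zero of both barriers is the separated molecules. At B3LYP/def2-SVP the calculation gives 10.8 kcal/mol for the phenyl member and 14.9 kcal/mol for the cyclopropyl member; the phenyl member's is the lower by 4.1 kcal/mol. The phenyl member comes to a barrier of 4.8 kcal/mol at B3LYP-D3(BJ)/def2-SVP, the cyclopropyl member to one of 8.7 kcal/mol: the two lie 3.9 kcal/mol apart, and the phenyl member has the lower barrier. From B3LYP/def2-SVP to B3LYP-D3(BJ)/def2-SVP the phenyl member's barrier moves by -6.0 kcal/mol and the cyclopropyl member's by -6.2 kcal/mol; with its sign, as the cyclopropyl member's barrier less the phenyl member's, the gap reads +4.1 kcal/mol and then +3.9 kcal/mol: a move of 0.2 kcal/mol. Over 438 counted pairs, made of 420 reactions of this class, the same change of level moves a barrier by 7.5 kcal/mol in the median and a pair's gap by 0.6 kcal/mol, sizes without sign; eight of ten gaps move by 1.2 kcal/mol or less; taken over the 279 pairs whose gap is called at B3LYP/def2-SVP: the same order at B3LYP-D3(BJ)/def2-SVP in 239, the other order in 2, too close to call in 38; this pair is one of those counted. With a further pair of the class in view, the gap at B3LYP-D3(BJ)/def2-SVP is usually found within 1.2 kcal/mol of the gap at B3LYP/def2-SVP; a barrier by itself moves by 7.5 kcal/mol in the median, at least twice as far as a gap (0.6 kcal/mol); what is counted is what the change of level does to a pair's gap, not the error of either level. The gap of this pair moves by 0.2 kcal/mol, which lies within the 1.2 kcal/mol that covers eight cases of ten; the pair's order holds: the phenyl member has the lower barrier at B3LYP/def2-SVP and at B3LYP-D3(BJ)/def2-SVP.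

How often such an estimate holds was counted on some computed cases of the class; for further cases it may hold less often.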